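Student: How high is the barrier when the amide carbonyl of `C/C=C(\C)NC(C)=O` adds across its own alkene, and how well can one estimate that from the drawing alone?

Start with what the forecaster could see, and what not. It had the two structures, `C[C:1](N/[C:5](C)=[CH:7]/C)=[O:4]` and `C[C:1]12N[C:5]1(C)[CH:7](C)[O:4]2`, the list of bonds that change, and the method. It had no energy, no length and no bond order. From the drawing anyone can read the following. C1 is the carbonyl carbon and carries O4. The nitrogen links C1 to C5, and C5 is joined to C7 by a double bond. In the product C1-C5 is a new bond and C7-O4 is a new bond. The product therefore holds a three-membered ring of C1, the nitrogen and C5, and a four-membered ring of C1, O4, C7 and C5, which share the C1-C5 edge.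

The forecaster reasoned that the conjugation of the nitrogen with both the carbonyl and the alkene would be lost on the way. It thought that two small rings fused at one edge should make the product costly. The forecaster argued that two pi bonds adding to each other in a four-centre fashion should have no easy route. The forecaster concluded that the barrier should be that of a forbidden thermal cycloaddition. It expected a transition state that would look like the product, with both new bonds already rather short. The forecaster thought that C1 and C5 would be close from the start because the nitrogen ties them. It guessed a shorter distance for that pair than for C7 and O4, which would have to reach across the four-membered ring.

Now to the calculation, geometry before energy. The reacting atoms C1, C5, C7 and O4 form a ring of four atoms at the saddle point, and the path runs in one stage. The motion across the saddle point has a single imaginary frequency of 1074i cm-1. The optimised structure has a C1-C5 distance of 1.71 Å at the transition state, against a C1-C5 distance of 1.48 Å at the product end of the path. On this carbon-carbon contact, the blind forecast of 1.85 Å for C1-C5 at the transition state came out 0.14 Å too long, which counts as a hit. The oxygen end comes with a C7-O4 distance of 2.04 Å, to be set beside a C7-O4 distance of 1.46 Å at the product end of the path. The blind forecast of 2.05 Å for C7-O4 at the transition state came out 0.01 Å too long, which counts as a hit.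

Lengths tell only part of how much bonding is there. A word on terms: by bond order is meant the Wiberg bond order in the IAO basis, by charge the IAO charge. At the saddle point C1-C5 has covered 58% of the way to its product bond order at the transition state, and C7-O4 has covered 39% of the way to its product bond order. The two old pi bonds appear as C5-C7 with a bond order of 1.19 and C1-O4 with a bond order of 1.28. Over both new bonds, the two forming bonds have made 49% of their change in bond order on average. As for where that puts the saddle point along the path, the blind forecast that the transition state would be late does not hold: the transition state is central.

That leaves your question about the height. The convention comes once: the level is B3LYP-D3(BJ)/def2-SVP in the gas phase and the energies are given in electronic energy, unless something else is named; a barrier is counted from the minimum at the reactant end of the path. The product end of the path lies at a 51.5 kcal/mol reaction energy in electronic energy between the minima at the two ends of the path at B3LYP-D3(BJ)/def2-SVP in the gas phase. With larger basis sets on the same geometries one obtains an 88.4 kcal/mol barrier in electronic energy above the minimum at the reactant end of the path at M06-2X/def2-TZVP//B3LYP-D3(BJ)/def2-SVP in the gas phase. A third functional yields an 86.1 kcal/mol barrier in electronic energy above the minimum at the reactant end of the path at ωB97M-V/def2-TZVP//B3LYP-D3(BJ)/def2-SVP in the gas phase. At the level of the geometry itself the climb is a 90.2 kcal/mol barrier in electronic energy above the minimum at the reactant end of the path at B3LYP-D3(BJ)/def2-SVP in the gas phase. Here the blind forecast of 58.0 kcal/mol for the barrier in electronic energy above the minimum at the reactant end of the path at B3LYP-D3(BJ)/def2-SVP in the gas phase came out 32.2 kcal/mol too low. B3LYP-D3(BJ)/def2-SVP puts this step's reaction energy too high: on the same geometries ωB97M-V/def2-TZVP gives +43.8 kcal/mol.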